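Question: for the fragmentation `C=[C:7](C)[NH:3][C:5](=O)[N:9](C)O>>C=[C:7](C)[N:9](C)O.O=[C:5]=[NH:3]`, how high is the barrier, how long are the two bonds at C7 at the transition state, and where on the path does that transition state lie?

The forecaster could see the drawn structures, the list of bonds that change, the method and the medium. It could see no energy, no length and no bond order. What the structures show is this. In `C=[C:7](C)[NH:3][C:5](=O)[N:9](C)O` the vinylic carbon C7 carries a methyl group and is bonded to N3. N3 is bonded to the carbonyl carbon C5, and C5 to N9, which carries a methyl group and a hydroxy group. On the product side C7 is attached to N9 in `C=[C:7](C)[N:9](C)O`, and N3 and C5 leave as `O=[C:5]=[NH:3]`. One bond forms, N9-C7. Two bonds break, N3-C7 and N9-C5. The reacting atoms N3, C5, N9 and C7 form a ring of four atoms at the transition state.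

The forecaster reasoned that a four-membered cyclic transition state is intrinsically costly. It argued that the migrating carbon would have to bond to both nitrogens at once with poor orbital overlap. The substituents were expected to change this only slightly. The forecaster thought that the hydroxy group on N9 would help the attack on C7, and it thought that the methyl group on C7 would support some positive character there. A costly step was therefore expected. For the geometry, the forecaster pictured the breaking bond at C7 as stretched well past its normal length, and it pictured the forming bond at C7 as somewhat longer still. The forecaster judged that breaking and forming would both be substantially advanced, and it concluded that the transition state would be central.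

Now the geometry of the optimised saddle point. It is a first-order saddle point with a single imaginary frequency of 548i cm-1. For the new bond the optimised structure has N9-C7 at 1.60 Å at the transition state, on the way to N9-C7 at 1.39 Å at the product end of the path. On this distance, the blind forecast of 2.10 Å for N9-C7 at the transition state is 0.50 Å longer than the calculated value. The bond that C7 gives up starts with N3-C7 at 1.41 Å at the reactant end of the path and stands, at the saddle point, with N3-C7 at 1.86 Å at the transition state. The forecast of 1.98 Å for N3-C7 is 0.12 Å longer than the calculated value and counts as a hit. The third bond of the ring, the one to the carbonyl carbon, goes from N9-C5 at 1.40 Å at the reactant end of the path to N9-C5 at 1.57 Å at the transition state. As for the motion across the saddle, of the stretching of the three forming and breaking bonds in the imaginary mode, N3-C7 makes up 83%.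

The next question is how far each bond has come. For what follows, the charges are IAO charges and the bond orders are of Wiberg's kind, in the IAO basis, at B3LYP-D3(BJ)/def2-SVP. In these terms N9-C7 has covered 69% of the way to its product bond order at the transition state, and N3-C7 has covered 55% of the way to its product bond order. For the bond to C5, N9-C5 has covered 34% of the way to its product bond order. The bond within the departing fragment shows a bond order of 1.43 for N3-C5. Over the ring as a whole, on average the three forming and breaking bonds stand at 52% of their change in bond order, with a synchronicity of 0.82 at the transition state. Concerning the place of the saddle point on the path, the blind forecast that the transition state would be central holds: this is a central transition state.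

What remains is the energy. As a convention, the level is ωB97M-V/def2-TZVP//B3LYP-D3(BJ)/def2-SVP in the gas phase and the energies are given in electronic energy, unless something else is named; a barrier is counted from the minimum at the reactant end of the path. Across the step the calculation finds a reaction energy of 9.6 kcal/mol in electronic energy between the minima at the two ends of the path at ωB97M-V/def2-TZVP//B3LYP-D3(BJ)/def2-SVP in the gas phase. Two other functionals were applied to the same geometries. One of them yields a 57.8 kcal/mol barrier in electronic energy above the minimum at the reactant end of the path at B3LYP-D3(BJ)/def2-SVP in the gas phase. The other yields a 58.2 kcal/mol barrier in electronic energy above the minimum at the reactant end of the path at M06-2X/def2-TZVP//B3LYP-D3(BJ)/def2-SVP in the gas phase. The climb to the four-membered ring comes out as a 56.3 kcal/mol barrier in electronic energy above the minimum at the reactant end of the path at ωB97M-V/def2-TZVP//B3LYP-D3(BJ)/def2-SVP in the gas phase. Against that figure, the blind forecast of 45.0 kcal/mol for the barrier in electronic energy above the minimum at the reactant end of the path at ωB97M-V/def2-TZVP//B3LYP-D3(BJ)/def2-SVP in the gas phase lies 11.3 kcal/mol under the calculated value.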